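The reactant `N#C[C@H:9]([NH2:1])CN` carries four things on C9: a cyano group, an aminomethyl group, the amino nitrogen N1 and the hydrogen H9. N1 is bonded directly to C9. In the product `N#C[C-:9]([NH3+:1])CN` the same skeleton stands, but the former H9 sits on N1, which is drawn with a positive charge, and C9 is drawn with a negative charge.

Which bonds must change? C9-H9 breaks and N1-H9 forms. C9 and N1 are neighbours, so the three reacting atoms make a ring of three atoms at the transition state.

What would one expect from the drawing alone? The forecaster reasoned that the acute angles of the three-membered arrangement would give poor overlap and make the shift costly. It reasoned that the cyano group should take up the charge growing on C9 and give some relief. The forecaster thought that separated charges with no surrounding medium would add to the cost, and it guessed a barrier on these three grounds. The forecaster argued that a product lying high above the reactant should put the transition state late. The forecaster pictured H9 swinging out of its place on C9 before it could reach the lone pair on N1, so it expected C9-H9 to change before N1-H9. It expected a single event with no intermediate.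

Two conventions are needed for the walk along the path. For the energies, energies are given in electronic energy at B3LYP-D3(BJ)/def2-SVP in the gas phase, unless something else is named, and a barrier is counted from the minimum at the reactant end of the path. For the bonds, bond orders are Wiberg bond orders in the IAO basis and charges are IAO charges.

Where do the atoms stand near the reactant end? The thing to look at is the distance of H9 from each of its two partners: at 12% of the stretch of the path in which the bonds change the electronic energy at B3LYP-D3(BJ)/def2-SVP in the gas phase is 41.5 kcal/mol above the minimum at the reactant end of the path, with N1-H9 at 1.51 Å (bond order 0.07), C9-H9 at 1.14 Å (0.80).

How high is the top? The calculation gives a 64.8 kcal/mol barrier in electronic energy above the minimum at the reactant end of the path at B3LYP-D3(BJ)/def2-SVP in the gas phase. Beside it stands a 67.8 kcal/mol barrier in electronic energy above the minimum at the reactant end of the path at ωB97M-V/def2-TZVP//B3LYP-D3(BJ)/def2-SVP in the gas phase. On the height, the blind forecast of 50.0 kcal/mol for the barrier in electronic energy above the minimum at the reactant end of the path at B3LYP-D3(BJ)/def2-SVP in the gas phase came out 14.8 kcal/mol too low.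

Where on the path does that top lie? According to the calculation, the transition state lies at 56% of the stretch of the path in which the bonds change. On the position, the blind forecast that the transition state would be late does not hold: judged by how far the bond changes have come, the transition state is central.

Do the two bonds change one after the other? The calculation marks the midpoint of each change: C9-H9 reaches half of its change at 48% of the stretch of the path in which the bonds change, and N1-H9 reaches half of its change at 52% of that stretch. On the sequence, the blind forecast that C9-H9 would change before N1-H9 along the path stays open: the calculation does not settle it.

What does the molecule look like near the product end? The same two distances are again the ones to look at: at 91% of the stretch of the path in which the bonds change the electronic energy at B3LYP-D3(BJ)/def2-SVP in the gas phase is 54.7 kcal/mol above the minimum at the reactant end of the path, with N1-H9 at 1.04 Å (bond order 0.80), C9-H9 at 1.67 Å (0.07).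

Is there any resting place between the two ends? On the shape of the path, the blind forecast that the path would run in one stage holds: the path runs in one stage.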